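Start with what the drawing alone gives. In `CC[S-:3]` the atom S3 carries a formal negative charge and is bonded to one ethyl group. In `C[CH2:9][Br:7]` the carbon C9 is a methylene carbon: it holds a methyl group, two hydrogens and the bromine Br7. The products are the thioether `CC[S:3][CH2:9]C`, in which S3 sits between two ethyl groups, and free bromide, `[Br-:7]`. Two bonds are therefore in play. S3-C9 forms, and C9-Br7 breaks. The formal charge that stands on sulfur at the start stands on bromine at the end.

That is all the structures say, and a sceptic has to list what they leave open. How long are the two bonds at a given place on the way? How high is the top, and where on the way does it lie? Do the bonds change in one go, or is there a pause between them? And where does the energy stand once the sulfur-carbon bond is made?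

None of this can be discussed until the terms are fixed. On the energies: what follows is electronic energy at B3LYP-D3(BJ)/ma-def2-SVP (with p functions on hydrogen) in a conductor-like polarizable continuum model of acetonitrile wherever nothing else is named, with each barrier counted from the complex of the two partners; the geometries were optimised in that medium too. On the measure of bonding: by bond order is meant the Wiberg bond order in the IAO basis.

Now walk from the reactant end. The thing to look at is the pair of distances on either side of C9, each with its bond order, and the energy that goes with them: 26% into the stretch of the path in which the bonds change, the electronic energy at B3LYP-D3(BJ)/ma-def2-SVP (with p functions on hydrogen) in a conductor-like polarizable continuum model of acetonitrile stands at 8.9 kcal/mol above the complex of the two partners; S3-C9 is 2.87 Å long (bond order 0.21), C9-Br7 is 2.31 Å long (0.65).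

Is that already the top? The place of the saddle point has to be known, and in the calculation the transition state lies at 35% of the stretch of the path in which the bonds change. What does such a position amount to? Judged by how far the bond changes have come, the transition state is early. The height of the climb comes out as a 9.5 kcal/mol barrier in electronic energy above the complex of the two partners at B3LYP-D3(BJ)/ma-def2-SVP (with p functions on hydrogen) in a conductor-like polarizable continuum model of acetonitrile. One method is one opinion. What does a second one say? It returns a 13.8 kcal/mol barrier in electronic energy above the complex of the two partners at ωB97M-V/def2-TZVP//B3LYP-D3(BJ)/ma-def2-SVP (with p functions on hydrogen) in a conductor-like polarizable continuum model of acetonitrile.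

Next, the question of a pause. For the forming bond, S3-C9 is half changed at 50% of the stretch of the path in which the bonds change; for the breaking one, C9-Br7 is half changed at 40% of that stretch. On the shape of the whole course, along the path the bonds change in one stage.

What remains is the product end. There the same two distances around C9 are worth reading again, along with the energy relative to the starting complex: 99% into the stretch of the path in which the bonds change, the electronic energy at B3LYP-D3(BJ)/ma-def2-SVP (with p functions on hydrogen) in a conductor-like polarizable continuum model of acetonitrile stands at 17.1 kcal/mol below the complex of the two partners; S3-C9 is 2.08 Å long (bond order 0.92), C9-Br7 is 2.99 Å long (0.04).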